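`Br[c:4]1[cH:6][cH:1]o[cH:7]1.N#C/[CH:2]=[CH:3]/Cl`

Student: How high is the barrier for this cycloaddition, and how does the number depend on the level that is asked?

Tutor: Begin with the bonds. C1-C2 forms and C7-C3 forms; these two new bonds join the ring carbons next to the oxygen of `Br[c:4]1[cH:6][cH:1]o[cH:7]1` to the two alkene carbons of `N#C/[CH:2]=[CH:3]/Cl`. Inside the furan, C1-C6 drops to a single bond and C4-C7 drops to a single bond, while C6-C4 rises to a double bond. In the alkene, C2-C3 drops to a single bond. C4 carries the bromine, C2 the cyano group and C3 the chlorine, and the product is the oxygen-bridged bicycle `N#C[C@H]1[C@H](Cl)[C@@H]2O[C@H]1C=C2Br`. At the saddle point the reacting atoms form a ring of six atoms, and the approach is endo.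

The saddle point and the minima on both sides were optimised at B3LYP-D3(BJ)/def2-SVP in the gas phase. Every other level is a single point on those geometries. Two questions are open. How high is the climb from the two molecules to the saddle point? And what does the product side return?

One convention is needed for the energies: barriers are counted from the separated molecules; unless something else is named they are given in electronic energy, in the gas phase, at B3LYP-D3(BJ)/def2-SVP. At the geometry's own level the calculation finds a 15.8 kcal/mol barrier in electronic energy above the separated molecules at B3LYP-D3(BJ)/def2-SVP in the gas phase. For the product side it has a reaction energy of -11.2 kcal/mol in electronic energy between the separate, relaxed molecules of the two sides at B3LYP-D3(BJ)/def2-SVP in the gas phase.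

Now take the other levels by name, one basis set after another. What does the same functional name bring in the next basis set? On the same geometries comes a 24.3 kcal/mol barrier in electronic energy above the separated molecules at B3LYP/6-31G(d)//B3LYP-D3(BJ)/def2-SVP in the gas phase, and going from B3LYP-D3(BJ)/def2-SVP to B3LYP/6-31G(d)//B3LYP-D3(BJ)/def2-SVP, in electronic energy in the gas phase, raises the barrier, counted from the separated molecules, by 8.5 kcal/mol. Its product side comes with a reaction energy of -5.0 kcal/mol in electronic energy between the separate, relaxed molecules of the two sides at B3LYP/6-31G(d)//B3LYP-D3(BJ)/def2-SVP in the gas phase.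

Next in that basis set stands a 16.3 kcal/mol barrier in electronic energy above the separated molecules at M06-2X/6-31G(d)//B3LYP-D3(BJ)/def2-SVP in the gas phase. Set against the geometry's own level, going from B3LYP-D3(BJ)/def2-SVP to M06-2X/6-31G(d)//B3LYP-D3(BJ)/def2-SVP, in electronic energy in the gas phase, moves the barrier, counted from the separated molecules, by 0.5 kcal/mol, which counts as about the same.

Then come the three levels with the triple-zeta basis set. One of them returns a 15.0 kcal/mol barrier in electronic energy above the separated molecules at PBE0-D3(BJ)/def2-TZVP//B3LYP-D3(BJ)/def2-SVP in the gas phase, and going from B3LYP-D3(BJ)/def2-SVP to PBE0-D3(BJ)/def2-TZVP//B3LYP-D3(BJ)/def2-SVP, in electronic energy in the gas phase, moves the barrier, counted from the separated molecules, by 0.8 kcal/mol, which counts as about the same. For the next of the three, going from B3LYP-D3(BJ)/def2-SVP to ωB97X-D/def2-TZVP//B3LYP-D3(BJ)/def2-SVP, in electronic energy in the gas phase, raises the barrier, counted from the separated molecules, by 6.0 kcal/mol. For the remaining one, going from B3LYP-D3(BJ)/def2-SVP to ωB97M-V/def2-TZVP//B3LYP-D3(BJ)/def2-SVP, in electronic energy in the gas phase, raises the barrier, counted from the separated molecules, by 3.5 kcal/mol.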